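The reactant `C[CH2:3][CH:6](O)[CH2:4][CH3:5]` is a saturated secondary alcohol. C6 bears the hydroxyl group and sits between two ethyl arms. On one arm C3 carries H3 and a methyl group. On the other arm C4 is a methylene group, and C5 beyond it is the methyl carbon that carries H5.

Which bonds have to change? The products are `C/[CH:3]=[CH:6]/O`, `[CH2:5]=[CH2:4]` and `[H][H]`. C3-H3 breaks, C5-H5 breaks and C6-C4 breaks, while H3-H5 forms. C3-C6 rises to a double bond, and C4-C5 rises to a double bond. The reacting atoms H5, C5, C4, C6, C3 and H3 form a ring of six atoms at the transition state.

What would one expect from the structures alone? The forecaster reasoned that two hydrogens on unactivated saturated carbons would be very demanding to bring together. It reasoned that the carbon-hydrogen bonds are strong and nonpolar, and that only the hydroxyl group on C6 could offer any stabilisation. The forecaster judged the products to lie well above the reactant, so it expected a very high barrier. The forecaster thought that the lone pair on oxygen would assist the carbon-carbon cleavage, so it expected C6-C4 to be substantially stretched. The forecaster pictured C3-H3 as only moderately stretched where H3 meets H5. The forecaster concluded that C6-C4 would have lost more of its bond order than C3-H3 at the saddle point.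

The saddle point and the energies at B97-D3/def2-mSVP are those of the data set of Grambow, Pattanaik and Green: electronic energies with zero-point energy in the gas phase, each side as the set optimised it, the molecules of a side together as one complex. The set checked that the motion of the imaginary mode fits the bonds that change and reports no path followed down from the saddle point. Bond orders (Wiberg, IAO basis) and IAO charges are ours, at B3LYP-D3(BJ)/def2-SVP on the set's geometries, as is any energy named at that level.

How long are the four forming and breaking bonds at the saddle point? The optimised structure has H3-H5 at 0.88 Å and C3-H3 at 1.53 Å and C6-C4 at 2.44 Å and C5-H5 at 1.56 Å at the transition state. For reference, the same bonds show C3-H3 at 1.10 Å in the reactant and C6-C4 at 1.54 Å. On the carbon-hydrogen length: the blind forecast of 1.40 Å for C3-H3 at the transition state came out 0.13 Å too short, which counts as a hit. The forecast of 2.20 Å for C6-C4 came out 0.24 Å too short.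

How far has each bond come? In bond-order terms, C3-H3 stands at 66% of its change in bond order, and C6-C4 stands at 71% of its change in bond order. The third breaking bond comes next: C5-H5 stands at 68% of its change in bond order. For the new bond between the hydrogens, H3-H5 stands at 58% of its change in bond order. Now the two bonds set side by side. The blind forecast that C6-C4 would be further along than C3-H3 at the transition state does not hold: at the transition state, C6-C4 and C3-H3 are about equally far along. The calculation also gives a synchronicity of 0.96 at the transition state.

Which side does the saddle point look like? This is a late transition state. The two carbon-carbon bonds that gain order show a bond order of 1.49 for C3-C6 at the transition state and a bond order of 1.61 for C4-C5.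

How high is the climb? The computed result is a barrier of 76.3 kcal/mol above the reactant. As to the height, the blind forecast of 100.0 kcal/mol for the barrier came out 23.7 kcal/mol too high.

How do the two sides compare? The step has a reaction energy that comes to 40.3 kcal/mol. The way back has a reverse barrier above the products' complex that comes to 36.0 kcal/mol.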